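In `COC/[CH:9]=[CH:4]/[O:6][CH2:2]/[CH:3]=[CH:7]\C>>COC[C@H:9]([C@@H:7](C)[CH:3]=[CH2:2])[CH:4]=[O:6]`, C9-C7 has to be made and O6-C2 has to be broken: what does that do to the atoms around them?

As drawn, from left to right, this step is a Claisen-type [3,3]-sigmatropic rearrangement of an allyl vinyl or allyl aryl ether, sulfide or amine.

Let us read the reactant first. It is an open chain with O6 as its ether oxygen, joined to C4 and to the methylene carbon C2. C4 is double-bonded to C9, and C9 carries a methoxymethyl group, trans to O6 across that double bond. C2 is joined to C3, C3 is double-bonded to C7, and C7 carries a methyl group, cis to C2 across its double bond. On the oxygen side, C4-O6 rises to a double bond and C9-C4 drops to a single bond. On the other side, C2-C3 rises to a double bond and C3-C7 drops to a single bond. The product is an open-chain aldehyde with C4 as its carbonyl carbon and C2 as the methylene end of a vinyl group. In it, C9 and C7 are neighbouring stereocentres: C9 bears the methoxymethyl group, C4 and a hydrogen, and C7 bears the methyl group, C3 and a hydrogen. At the saddle point the reacting atoms form a ring of six atoms, in a boat shape.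

One level serves throughout, B3LYP-D3(BJ)/def2-SVP, and the energies are electronic; the structures are the gas-phase ones throughout, and a solvent model is laid on them in single-point calculations; the zero of every barrier is the reactant at its lowest located minimum. From the gas phase to a conductor-like polarizable continuum model of toluene this step's barrier goes from 29.7 kcal/mol to 29.4 kcal/mol: the change of medium shifts the barrier by -0.3 kcal/mol. Taking the 2,229 counted steps of the class together, the shifts centre on a median of -0.6 kcal/mol, with eight of ten inside -1.1 kcal/mol to -0.1 kcal/mol; this step is one of the counted; it lies within that span. With a further step of the class in view, to get the barrier in the conductor-like model of toluene, take 0.6 kcal/mol off the one in the gas phase; the margin on that is 0.5 kcal/mol, the farthest that the span runs from its median; that margin is on the change of medium alone; more than half of the median shift is margin here (0.5 kcal/mol of 0.6 kcal/mol): the direction carries to a further step, the size much less so. Carried out on this step, the rule gives 29.7 kcal/mol less 0.6 kcal/mol, that is 29.1 kcal/mol; the calculation in the conductor-like model of toluene gives 29.4 kcal/mol, so that 0.3 kcal/mol lies between the two, inside the margin; the barrier in the gas phase, left as it is, lies just as far from the value computed in the conductor-like model of toluene, 0.3 kcal/mol.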